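`CC[C@:2]1(C(F)(F)F)[CH2:4][C:3](=O)[O:6]1`

Take the bonds C4-C3, C2-O6, C4-C2 and O6-C3, and find them in this reaction: `CC[C@:2]1(C(F)(F)F)[CH2:4][C:3](=O)[O:6]1>>CC[C:2](C(F)(F)F)=[CH2:4].O=[C:3]=[O:6]`. The step drawn here, read from left to right, is a loss of carbon dioxide from a beta-lactone ([2+2] cycloreversion to an alkene).

What do you have on the left? One molecule, built around a four-membered ring. Walk round it with me: C2, C4, C3, O6, and back to C2. C2 is a quaternary carbon and a stereocentre as drawn: it carries O6, C4, an ethyl group and a trifluoromethyl group. C4 is a methylene group, so it bears two hydrogens. C3 is the carbonyl carbon, with a double bond to an oxygen outside the ring and single bonds to C4 and O6. O6 is the ring oxygen, bonded to C3 and C2.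

Which bonds have to go? Two of them, and they share no atom: C4-C3 breaks and C2-O6 breaks. What becomes of the other two ring bonds? C4-C2 rises to a double bond, and O6-C3 rises to a double bond. No hydrogen moves, and the ethyl and trifluoromethyl groups keep all their bonds as drawn.

What do you have on the right? Two molecules. In the alkene, C2 now bears a double bond to C4 and is no longer a stereocentre, and C4 is a methylene end. In carbon dioxide, C3 bears double bonds to both of its oxygens.

Both barriers are electronic energies in the gas phase, counted from the reactant at its lowest located minimum, on geometries from B3LYP-D3(BJ)/def2-SVP. This step's barrier reads 39.3 kcal/mol at B3LYP-D3(BJ)/def2-SVP and 36.6 kcal/mol at B3LYP-D3(BJ)/def2-TZVP, a move by -2.7 kcal/mol. Eight of ten of the 166 steps of its class computed alike show a move between -3.9 kcal/mol and -2.3 kcal/mol, with a median of -3.1 kcal/mol: this step lies inside that span. Add the class's median to a barrier at B3LYP-D3(BJ)/def2-SVP: in eight of ten or more of these steps the sum lay within 0.8 kcal/mol of the barrier at B3LYP-D3(BJ)/def2-TZVP; on a next step of the class allow for as much. Held against this step: the sum, 36.2 kcal/mol, lies 0.4 kcal/mol from the barrier at B3LYP-D3(BJ)/def2-TZVP, 36.6 kcal/mol: inside the allowance.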